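`[H]/N=[C:2](/[NH2:7])[CH2:8][C:5]#N`

Let us put the bonds on the board before anything else. N7-C5 forms. C8-C5 breaks. C2-N7 breaks as well. Between C8 and C2 the drawing changes too: C8-C2 rises to a double bond. The whole step, with its labels, is `[H]/N=[C:2](/[NH2:7])[CH2:8][C:5]#N>>N=[C:2]=[CH2:8].N#[C:5][NH2:7]`.

Now we read the starting molecule, `[H]/N=[C:2](/[NH2:7])[CH2:8][C:5]#N`. C2 is the amidine carbon. It carries an imine nitrogen, the amino group N7, and the methylene carbon C8. C8 in turn holds the cyano carbon C5. On the product side we have two fragments. One is `N=[C:2]=[CH2:8]`, where C2 is doubly bonded on both sides. The other is `N#[C:5][NH2:7]`, where the amino nitrogen N7 is now attached to the cyano carbon C5. In effect the amino group and the cyano group leave as one molecule.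

Let us trace the atoms that take part: C2, N7, C5, C8, and back to C2. At the saddle point the reacting atoms form a ring of four atoms.

The saddle point and the minima on both sides of it were optimised at B3LYP-D3(BJ)/def2-SVP in the gas phase. Every other level we discuss is a single point on those same structures. That leaves us with questions for the board. How high is the climb at the geometry's own level? What does each other level give for it? Where does the product end of the path lie? And what does the dispersion term contribute?

A word on conventions, so that we all count alike: energies are given in electronic energy at B3LYP-D3(BJ)/def2-SVP in the gas phase, unless something else is named, and a barrier is counted from the minimum at the reactant end of the path.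

We begin with the barriers. Keeping the structures of the saddle point and of the minima on both sides as B3LYP-D3(BJ)/def2-SVP gave them, the barrier in electronic energy above the minimum at the reactant end of the path in the gas phase is 89.5 kcal/mol at B3LYP-D3(BJ)/def2-SVP, 90.1 kcal/mol at B3LYP/def2-SVP, 92.8 kcal/mol at M06-2X/def2-TZVP and 93.1 kcal/mol at ωB97M-V/def2-TZVP.

Next we turn to the product side. At the geometry's own level the calculation finds a 34.2 kcal/mol reaction energy in electronic energy between the minima at the two ends of the path at B3LYP-D3(BJ)/def2-SVP in the gas phase. Leaving the dispersion term out, we get a 33.2 kcal/mol reaction energy in electronic energy between the minima at the two ends of the path at B3LYP/def2-SVP//B3LYP-D3(BJ)/def2-SVP in the gas phase. The next level on our list returns a 34.5 kcal/mol reaction energy in electronic energy between the minima at the two ends of the path at M06-2X/def2-TZVP//B3LYP-D3(BJ)/def2-SVP in the gas phase. The remaining one yields a 35.7 kcal/mol reaction energy in electronic energy between the minima at the two ends of the path at ωB97M-V/def2-TZVP//B3LYP-D3(BJ)/def2-SVP in the gas phase.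

Now the differences for the barrier, in the same order of levels. For the dispersion term: at B3LYP-D3(BJ)/def2-SVP, in electronic energy, the D3(BJ) dispersion term moves the barrier, counted from the minimum at the reactant end of the path, by 0.6 kcal/mol, which counts as about the same. Then the two single-point levels with the other basis set. Set against B3LYP-D3(BJ)/def2-SVP, M06-2X/def2-TZVP//B3LYP-D3(BJ)/def2-SVP raises the barrier, counted from the minimum at the reactant end of the path, by 3.3 kcal/mol, both in electronic energy in the gas phase. Set against B3LYP-D3(BJ)/def2-SVP, ωB97M-V/def2-TZVP//B3LYP-D3(BJ)/def2-SVP raises the barrier, counted from the minimum at the reactant end of the path, by 3.6 kcal/mol, both in electronic energy in the gas phase.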